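`CC[N+:5](=[CH2:3])[O-:7].FC(F)[C:4]#[CH:9]>>CC[N:5]1[CH2:3][C:4](C(F)F)=[CH:9][O:7]1`

`C1CC1[N+:5](=[CH2:3])[O-:7].FC(F)[C:4]#[CH:9]>>FC(F)[C:4]1=[CH:9][O:7][N:5](C2CC2)[CH2:3]1`

The two reactions drawn here belong to one class: read from left to right, each is a 1,3-dipolar cycloaddition of a nitrone to an alkyne.

Both reactions share the same alkyne, `[CH:9]#[C:4]C(F)F`, and the same reacting atoms. The alkyne is terminal: C9 carries a hydrogen, and C4 carries the difluoromethyl group. In each nitrone, C3 is a methylene end doubly bonded to N5, which bears the formal positive charge, while O7, singly bonded to N5, bears the formal negative charge. In the ethyl member and the cyclopropyl member alike, two bonds form in one step: C3-C4 joins the methylene carbon to the substituted alkyne carbon, and O7-C9 joins the oxygen to the terminal alkyne carbon. No bond breaks as drawn; C3-N5 drops to a single bond, and the triple bond C4-C9 becomes a double bond. The one group that is changed sits on N5: an ethyl group in the ethyl member, and a cyclopropyl group, attached through one ring carbon, in the cyclopropyl member. N5 forms no new bond and stands directly next to C3 and O7, each of which forms one. Each product is a neutral five-membered ring running through N5, C3, C4, C9 and O7, with the difluoromethyl group on C4 and the group of its member on N5.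

The energies at both levels rest on the geometries optimised at B3LYP-D3(BJ)/def2-SVP; the zero of both barriers is the separated molecules; no lower barrier is named where the two lie within 1.0 kcal/mol; all barriers here are electronic energies in the gas phase.

At B3LYP-D3(BJ)/def2-SVP, the ethyl member has a barrier of 3.5 kcal/mol and the cyclopropyl member one of 5.1 kcal/mol: the ethyl member has the lower barrier, by 1.6 kcal/mol.

The ethyl member comes to a barrier of 9.1 kcal/mol at ωB97M-V/def2-TZVP, the cyclopropyl member to one of 9.7 kcal/mol: the two lie 0.6 kcal/mol apart, too close to call.

Set against B3LYP-D3(BJ)/def2-SVP, ωB97M-V/def2-TZVP moves the ethyl member's barrier by +5.6 kcal/mol and the cyclopropyl member's by +4.6 kcal/mol; with its sign, as the cyclopropyl member's barrier less the ethyl member's, the gap reads +1.6 kcal/mol and then +0.6 kcal/mol: a move of 1.0 kcal/mol.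

For the 326 pairs counted in this class, which 329 reactions make up, a gap moves by 0.5 kcal/mol in the median where a barrier moves by 4.8 kcal/mol (sizes alone), and by 0.9 kcal/mol or less in eight pairs of ten; where the gap is called at B3LYP-D3(BJ)/def2-SVP, in 221 pairs, the order holds at ωB97M-V/def2-TZVP in 181, turns in 1 and is too close to call in 39; this pair is one of those counted.

If a further pair of this class is in question, take the gap at B3LYP-D3(BJ)/def2-SVP as the estimate of the gap at ωB97M-V/def2-TZVP, usually to within 0.9 kcal/mol; the barriers themselves move at least twice as far: 4.8 kcal/mol in the median against 0.5 kcal/mol; none of these numbers says how accurate either level is.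

This pair's own move of the gap, 1.0 kcal/mol, lies beyond the 0.9 kcal/mol that covers eight cases of ten; the order of the two is called at B3LYP-D3(BJ)/def2-SVP and too close to call at ωB97M-V/def2-TZVP.

How often such an estimate holds was counted on some computed cases of the class; for further cases it may hold less often.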